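In `C[C:1]([CH:5]=[CH2:4])=[CH2:2].FC(F)[CH:8]=[O:6]>>C[C:1]1=[CH:5][CH2:4][C@H:8](C(F)F)[O:6][CH2:2]1`, a methyl group sits on C1, an inner carbon of the diene, while C2 and C4, the diene's two ends, bear no substituent. C8, the carbonyl carbon of the aldehyde, carries a difluoromethyl group and is bonded to O6. The step drawn here, read from left to right, is a hetero-Diels-Alder reaction of a diene with a heterodienophile. C4-C8 forms and C2-O6 forms, so a ring of six atoms closes in the product. C8-O6 drops to a single bond, C1-C2 and C4-C5 drop to single bonds, and C5-C1 rises to a double bond. The transition state in question is the endo one.

The forecaster reasoned that the difluoromethyl group would pull electron density from C8. That pull should make the aldehyde a good partner for the diene and should lower the barrier relative to an unactivated aldehyde. The forecaster judged that the strong carbonyl pi bond would make the reaction less favourable than an all-carbon analogue. It expected the step to stay clearly downhill in electronic energy, helped by the new trisubstituted alkene in the ring.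

Energies now enter, and a convention comes with them: unless something else is named, an energy here is an electronic energy at ωB97M-V/def2-TZVP on geometries from B3LYP-D3(BJ)/def2-SVP in the gas phase and a barrier is counted from the separated molecules. The calculation finds a 19.7 kcal/mol barrier in electronic energy above the separated molecules at ωB97M-V/def2-TZVP//B3LYP-D3(BJ)/def2-SVP in the gas phase. The blind forecast of 22.0 kcal/mol for the barrier in electronic energy above the separated molecules at ωB97M-V/def2-TZVP//B3LYP-D3(BJ)/def2-SVP in the gas phase turned out 2.3 kcal/mol too high.

Starting from the bare electronic energy, the first stop is a 21.5 kcal/mol barrier in electronic energy with zero-point energy above the separated molecules at ωB97M-V/def2-TZVP//B3LYP-D3(BJ)/def2-SVP in the gas phase. The next stop is a 20.6 kcal/mol barrier in enthalpy above the separated molecules at ωB97M-V/def2-TZVP//B3LYP-D3(BJ)/def2-SVP in the gas phase. The barrier, counted from the separated molecules, moves by 0.9 kcal/mol when enthalpy takes the place of electronic energy at B3LYP-D3(BJ)/def2-SVP in the gas phase: the two values count as about the same. The free energy of activation is the difference in Gibbs free energy between the saddle point and the separated molecules in their standard state. For this step the harmonic treatment yields a 34.8 kcal/mol barrier in free energy (harmonic, 1 atm) above the separated molecules at ωB97M-V/def2-TZVP//B3LYP-D3(BJ)/def2-SVP in the gas phase. The barrier, counted from the separated molecules, rises by 15.1 kcal/mol when free energy (harmonic, 1 atm) takes the place of electronic energy at B3LYP-D3(BJ)/def2-SVP in the gas phase. A separate handling of the low modes yields a 35.2 kcal/mol barrier in free energy (low modes after Grimme, 1 atm) above the separated molecules at ωB97M-V/def2-TZVP//B3LYP-D3(BJ)/def2-SVP in the gas phase. The standard state is the remaining item, and here the harmonic treatment gives a 32.9 kcal/mol barrier in free energy (harmonic, 1 M) above the separated molecules at ωB97M-V/def2-TZVP//B3LYP-D3(BJ)/def2-SVP in the gas phase. Its counterpart with the low modes handled separately is a 33.3 kcal/mol barrier in free energy (low modes after Grimme, 1 M) above the separated molecules at ωB97M-V/def2-TZVP//B3LYP-D3(BJ)/def2-SVP in the gas phase.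

Where the step leads is a separate question. The path ends at a -32.5 kcal/mol reaction energy in electronic energy between the minima at the two ends of the path at ωB97M-V/def2-TZVP//B3LYP-D3(BJ)/def2-SVP in the gas phase. The same two minima show a -31.0 kcal/mol reaction energy in electronic energy between the minima at the two ends of the path at B3LYP-D3(BJ)/def2-SVP in the gas phase. The separate molecules show a -34.4 kcal/mol reaction energy in electronic energy between the separate, relaxed molecules of the two sides at ωB97M-V/def2-TZVP//B3LYP-D3(BJ)/def2-SVP in the gas phase. The blind forecast of -21.0 kcal/mol for the reaction energy in electronic energy between the separate, relaxed molecules of the two sides at ωB97M-V/def2-TZVP//B3LYP-D3(BJ)/def2-SVP in the gas phase turned out 13.4 kcal/mol too high.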